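`C[CH2:7][OH:8].COC[N:9]=[C:5](C)C>>C[CH:7]=[O:8].COC[NH:9][CH:5](C)C`

`C[CH2:7][OH:8].C[C:5](C)=[N:9]CC#N>>C[CH:7]=[O:8].C[CH:5](C)[NH:9]CC#N`

As drawn, from left to right, either reaction is an uncatalysed transfer of two hydrogens from an alcohol to an imine.

Both reactions share one alcohol and one imine core. In the methoxymethyl member and in the cyanomethyl member alike, the alcohol is ethanol, with H7 on C7 and H8 on O8, and the imine has C5, which bears two methyl groups, doubly bonded to N9. Two bonds form and two break, the same ones in each member. H7 passes from C7 to C5: H7-C7 breaks and H7-C5 forms. H8 passes from O8 to N9: O8-H8 breaks and H8-N9 forms. C7-O8 rises to a double bond, and C5-N9 drops to a single bond. The one group that is changed is the substituent on N9, a reacting atom that takes on a new bond to the former H8. The methoxymethyl member carries a methoxymethyl group there, the cyanomethyl member a cyanomethyl group. Each joins N9 through a methylene carbon, and that carbon bears a methoxy oxygen in the one and a cyano carbon in the other. No atom of either group has a bond that forms or breaks as drawn. One product is acetaldehyde in each member. The other is a secondary amine, in which N9 carries the former H8, an isopropyl group built on C5, and the methoxymethyl or cyanomethyl group.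

Two barriers that lie 1.0 kcal/mol or less apart count as too close to call; the barriers are given in electronic energy, in the gas phase; the energies at both levels rest on the geometries optimised at B3LYP-D3(BJ)/def2-SVP; for either member a barrier is the height above the separated molecules.

At M06-2X/def2-TZVP the barrier is 27.3 kcal/mol for the methoxymethyl member and 29.1 kcal/mol for the cyanomethyl member: the two lie 1.8 kcal/mol apart, and the methoxymethyl member has the lower barrier.

For the methoxymethyl member the barrier at ωB97M-V/def2-TZVP is 27.0 kcal/mol, for the cyanomethyl member it is 29.1 kcal/mol: the two lie 2.1 kcal/mol apart, and the methoxymethyl member has the lower barrier.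

The change from M06-2X/def2-TZVP to ωB97M-V/def2-TZVP moves the methoxymethyl member's barrier by -0.3 kcal/mol and the cyanomethyl member's by 0.0 kcal/mol; the gap between the two, counted as the cyanomethyl member's barrier less the methoxymethyl member's, changes from +1.8 kcal/mol to +2.1 kcal/mol, by 0.3 kcal/mol.

Among 192 counted pairs that 189 reactions of the class form, a single barrier moves by a median of 0.3 kcal/mol, the gap of a pair by a median of 0.2 kcal/mol, signs left aside; eight of ten gaps stay within 0.4 kcal/mol; where the gap is called at M06-2X/def2-TZVP, in 100 pairs, the order holds at ωB97M-V/def2-TZVP in 92, turns in none and is too close to call in 8; the class's count takes in this pair too.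

Turning to a further pair of the class, the estimate of the gap at ωB97M-V/def2-TZVP is the gap at M06-2X/def2-TZVP, to within 0.4 kcal/mol in eight cases of ten; a barrier by itself moves by 0.3 kcal/mol in the median, more than a gap (0.2 kcal/mol) but less than twice as far; these numbers are on the change of level alone, not on how true either level is.

This pair's own move of the gap, 0.3 kcal/mol, lies within the 0.4 kcal/mol that covers eight cases of ten; and the order stands: the lower barrier is the methoxymethyl member's at M06-2X/def2-TZVP and at ωB97M-V/def2-TZVP.

How often such an estimate holds was counted on some computed cases of the class; for further cases it may hold less often.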